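Let us begin at the reactant end of the path, with both molecules as they stand on the left of the drawing: `[CH2:7]=[N+:2]=[N-:6].CC(C)(C)[C:8]1=[CH:1]CCC1>>CC(C)(C)[C@:8]12CCC[C@H:1]1[N:6]=[N:2][CH2:7]2`. The step drawn here, read from left to right, is a 1,3-dipolar cycloaddition of a diazo compound to an alkene.

Read the left side with me. The diazo compound is a chain of three heavy atoms, C7, N2 and N6. You see C7 carrying two hydrogens and doubly bonded to N2, and N2 doubly bonded to N6. The formal charges sit on the nitrogens: plus on N2, minus on N6. Now the alkene. It is a five-membered carbon ring, and a tert-butyl group hangs on that ring. That group stands on C8, and C8 is doubly bonded to C1, which carries one hydrogen. The three remaining ring atoms are plain methylene carbons.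

Read the right side the same way, atom by atom. Two bonds form, C7-C8 and N6-C1. C8-C1 drops to a single bond. C7-N2 drops to a single bond as well. You now have C7, N2, N6, C1 and C8 in a new ring, and that ring shares the C8-C1 edge with the old one. C8 has four carbon neighbours on the right: the tert-butyl carbon, C7, C1 and a ring methylene. C1 keeps its hydrogen and has N6 as a new neighbour.

Two conventions come in here. Here the level is B3LYP-D3(BJ)/def2-SVP in the gas phase, energies are told in electronic energy and a barrier is measured from the complex of the two partners, save where something else is named. Also, by bond order is meant the Wiberg bond order in the IAO basis, by charge the IAO charge.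

Put your finger on C7 and C8, and on N6 and C1. In the calculation, 4% of the way along the stretch of the path in which the bonds change, the electronic energy at B3LYP-D3(BJ)/def2-SVP in the gas phase lies 12.3 kcal/mol above the complex of the two partners; C7-C8 measures 2.68 Å (bond order 0.06), N6-C1 measures 2.57 Å (0.06).

Where does the transition state lie? The transition state comes at 37% of the stretch of the path in which the bonds change. And how far have the forming bonds come there? The two forming bonds have made 32% of their change in bond order at the transition state, on average: by that measure (under 40% early, over 60% late) it is early; where it lies on the way, in per cent of the stretch, is another measure. As for the path as a whole, along the path the bonds change in one stage.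

How high is the transition state? The calculation gives a barrier of 20.8 kcal/mol in electronic energy above the complex of the two partners at B3LYP-D3(BJ)/def2-SVP in the gas phase. Beside it stands a barrier of 22.9 kcal/mol in electronic energy above the complex of the two partners at ωB97M-V/def2-TZVP//B3LYP-D3(BJ)/def2-SVP in the gas phase.

Come back to C7-C8 and N6-C1, where the calculation says that 98% of the way along the stretch of the path in which the bonds change, the electronic energy at B3LYP-D3(BJ)/def2-SVP in the gas phase lies 20.0 kcal/mol below the complex of the two partners; C7-C8 measures 1.62 Å (bond order 0.95), N6-C1 measures 1.64 Å (0.90). The path goes on beyond the point at 98% of that stretch: the energy there is still 7.2 kcal/mol above the minimum at the product end of the path. For the whole step the calculation finds a reaction energy of -27.2 kcal/mol in electronic energy between the minima at the two ends of the path at B3LYP-D3(BJ)/def2-SVP in the gas phase. B3LYP-D3(BJ)/def2-SVP puts this step's reaction energy too high: on the same geometries ωB97M-V/def2-TZVP gives -34.7 kcal/mol.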